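Let us begin with what the forecaster could see, and what it could not. We put on the board what it had in front of it: `C/[N+:5]([CH2-:2])=[CH:9]/C.c1cncc(C[C:4]#[CH:6])c1>>C[N:5]1[CH2:2][CH:6]=[C:4](Cc2cccnc2)[C@H:9]1C`. The structures and the bonds that change were in view, and every number of the calculation stayed hidden. Partner A is `[CH2-:2]/[N+:5](C)=[CH:9]\C`, which bears C2, N5 and C9, and partner B is `[CH:6]#[C:4]Cc1cccnc1`, which bears C4 and C6. The step drawn here, read from left to right, is a 1,3-dipolar cycloaddition of an azomethine ylide to an alkyne.

We read the drawing with the same eyes. C2 is a methylene end with a formal negative charge. N5 carries the positive charge and a methyl group, and it is doubly bonded to C9, which bears a methyl group of its own. On the other side, C6 is the terminal carbon of the alkyne and C4 carries the picolyl group. C2-C6 and C9-C4 form, and a five-membered ring closes.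

Now we follow the forecaster through it. The forecaster pictured partner A as an electron-rich dipole lying high in energy. It judged partner B an unactivated dipolarophile. From that pairing the forecaster expected a definite barrier above the complex of the two partners.

The forecaster expected the two forming bonds to be unequal. It reasoned that C2-C6 would be the more advanced bond, since that pairing should have the larger coefficient on the carbanionic end of the dipole. It expected C9-C4 to lag behind, with a methyl group on C9 and the picolyl group on C4.

The forecaster argued that two strong new sigma bonds should make the step strongly exergonic. It concluded that the transition state should be early, with the partners still looking much like themselves.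

Let us turn to the calculation and stay with the geometry for a while. It locates a saddle point with a single imaginary frequency of 327i cm-1. In that mode, of the stretching of the two forming bonds in the imaginary mode, C9-C4 makes up 49%, and of the stretching of the two forming bonds in the imaginary mode, C2-C6 makes up 51%.

We take the substituted end of the ring. The optimised structure has C9-C4 at 2.49 Å at the transition state. The forecast of 2.40 Å for C9-C4 is 0.09 Å shorter than the calculated value and counts as a hit.

We cross the board to the methylene end, where the structure shows C2-C6 at 2.48 Å. The forecast of 2.15 Å for C2-C6 is 0.33 Å shorter than the calculated value. Side by side, C9-C4 at the transition state, 2.49 Å, and C2-C6, 2.48 Å, are about the same. For scale, the finished ring has C9-C4 at 1.52 Å at the product end of the path and C2-C6 at 1.50 Å.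

Distances alone leave us wanting a measure of progress, and here the bond orders are of Wiberg's kind, in the IAO basis and the charges are IAO charges, at B3LYP-D3(BJ)/def2-SVP. The forming bonds stand at a bond order of 0.21 for C9-C4 at the transition state and a bond order of 0.24 for C2-C6. Around N5 and along the alkyne, the structure has a bond order of 1.33 for C9-N5, a bond order of 1.33 for C2-N5 and a bond order of 2.62 for C4-C6. On average the two forming bonds stand at 21% of their change in bond order. At the transition state, C2-C6 and C9-C4 are about equally far along. Along the path the bonds change in one stage. As for the place of the saddle point on the path, the blind forecast that the transition state would be early holds: the transition state is early.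

Now we come to the energies, and energies are given in free energy (low modes after Grimme, 1 M) at ωB97M-V/def2-TZVP//B3LYP-D3(BJ)/def2-SVP in the gas phase and a barrier is counted from the complex of the two partners, unless something else is named. What does it cost to bend the partners into this geometry? The electronic distortion energy of partner A at B3LYP-D3(BJ)/def2-SVP in the gas phase, 6.5 kcal/mol, and that of partner B, 6.9 kcal/mol, are about the same. Opposite that cost stands an electronic interaction energy of -17.0 kcal/mol between the two distorted partners at the transition state at B3LYP-D3(BJ)/def2-SVP in the gas phase. Between the two ends of the path, the calculation places a reaction energy that comes to -73.5 kcal/mol between the minima at the two ends of the path, in free energy (low modes after Grimme, 1 M) at ωB97M-V/def2-TZVP//B3LYP-D3(BJ)/def2-SVP in the gas phase.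

That leaves the climb itself, which we have kept for the end of the board. The barrier in free energy (low modes after Grimme, 1 M) above the complex of the two partners in the gas phase, always with the saddle point and the minima on both sides as optimised at B3LYP-D3(BJ)/def2-SVP, comes to 7.2 kcal/mol at B3LYP-D3(BJ)/def2-SVP, 7.7 kcal/mol at B3LYP/6-31G(d), 7.3 kcal/mol at M06-2X/6-31G(d), 9.6 kcal/mol at M06-2X/def2-TZVP and 8.6 kcal/mol at ωB97M-V/def2-TZVP. The blind forecast of 19.0 kcal/mol for the barrier in free energy (low modes after Grimme, 1 M) above the complex of the two partners at ωB97M-V/def2-TZVP//B3LYP-D3(BJ)/def2-SVP in the gas phase lies 10.4 kcal/mol over the calculated value.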